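`Fc1ccccc1[C:7]#[N+:4][S-:5].COC[C:1]#[CH:3]>>COC[c:1]1[s:5][n:4][c:7](-c2ccccc2F)[cH:3]1`

`Fc1ccccc1[C:7]#[N+:4][S-:5].C1CC1[C:1]#[CH:3]>>Fc1ccccc1-[c:7]1[n:4][s:5][c:1](C2CC2)[cH:3]1`

Read from left to right, both reactions drawn here are of one class: each is a 1,3-dipolar cycloaddition of a nitrile sulfide to an alkyne.

The nitrile sulfide is the same molecule in the methoxymethyl member and in the cyclopropyl member: a phenyl ring with fluorine at one ortho position and, on the neighbouring ring carbon, the atom C7. C7 is triply bonded to N4, which bears a formal positive charge, and N4 is bonded to S5, which bears a formal negative charge. The partner in each member is a terminal alkyne, in which C3 carries the hydrogen and C1 carries the substituent. In both members C7-C3 forms and S5-C1 forms, and no bond is drawn as breaking. The triple bonds C7-N4 and C3-C1 of the starting molecules are drawn as ring bonds in the products, where N4 stays bonded to S5.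

The one group that differs stands directly on C1, one of the two alkyne atoms that receives a new bond. In the methoxymethyl member this group is a methylene joined to an oxygen that bears a methyl group. The cyclopropyl member has a three-membered carbon ring in that position, attached through one ring carbon.

Each product is an isothiazole, a five-membered ring of one sulfur, one nitrogen and three carbons. In this ring C7 carries the fluorophenyl group, C3 carries its hydrogen, and C1 carries the methoxymethyl or cyclopropyl group.

The barriers are told in electronic energy, all of them at B3LYP-D3(BJ)/def2-SVP; the energies in both media rest on the geometries optimised in the gas phase; no lower barrier is named where the two lie within 1.0 kcal/mol; the zero of both barriers is the separated molecules.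

The barriers in the gas phase are 5.5 kcal/mol for the methoxymethyl member and 7.5 kcal/mol for the cyclopropyl member; between the two lies a gap of 2.0 kcal/mol, the methoxymethyl member being the lower.

For the methoxymethyl member the barrier in a conductor-like polarizable continuum model of toluene is 6.7 kcal/mol, for the cyclopropyl member it is 8.7 kcal/mol: the two lie 2.0 kcal/mol apart, and the methoxymethyl member has the lower barrier.

The change from the gas phase to the conductor-like model of toluene moves the methoxymethyl member's barrier by +1.2 kcal/mol and the cyclopropyl member's by +1.2 kcal/mol: taken as the cyclopropyl member's barrier less the methoxymethyl member's, the gap is +2.0 kcal/mol before the change and after, no move to the tenth.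

Over 312 counted pairs, made of 247 reactions of this class, the median size of a barrier's move is 1.2 kcal/mol, that of a gap's move 0.1 kcal/mol; 0.3 kcal/mol or less holds for eight of ten gaps; the order that is called in the gas phase, in 99 pairs, stands in the conductor-like model of toluene in 91, is turned round in none and is too close to call in 8; the count holds this pair too.

When a further pair of the class is taken up, the estimate of the gap in the conductor-like model of toluene is the gap in the gas phase, to within 0.3 kcal/mol in eight cases of ten; the barriers themselves move at least twice as far: 1.2 kcal/mol in the median against 0.1 kcal/mol; none of these numbers says how accurate the continuum model is.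

For this pair the gap's move is 0.0 kcal/mol: within the 0.3 kcal/mol of eight in ten; the order of the two holds, with the methoxymethyl member the lower in the gas phase as in the conductor-like model of toluene.

How often such an estimate holds was counted on some computed cases of the class; for further cases it may hold less often.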